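Bonds to make and break in `CC/[CH:1]=[CH:4]/[C+](C(C)(C)C)[CH:5]=[CH2:9]>>CC[C@H:1]1[CH2:9][CH+:5]C(C(C)(C)C)=[CH:4]1`: C9-C1 is the one new bond, nothing breaks outright, and C9-C5 and C4-C1 each drop to a single bond. The step drawn here, read from left to right, is a 4 pi electrocyclic ring closure of a pentadienyl cation.

Start with the reactant. It is an open-chain cation with five carbons in a row, and C4 and C5 are joined through an unlabelled central carbon. That central carbon carries the formal positive charge, has no hydrogen, and bears the tert-butyl group. Attached to it at C4 is the double bond C4-C1, drawn E. C4 holds a single hydrogen, and C1 holds a hydrogen and the ethyl group. Attached to it at C5 is the double bond C9-C5. C5 holds a single hydrogen, and C9 is a methylene end with two hydrogens. The two chain ends that have to join are therefore different: C1 carries the ethyl group, while C9 carries hydrogens alone. The tert-butyl and ethyl groups keep their connections throughout.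

The product is a five-membered carbon ring, closed by C9-C1. C1 is now a ring carbon with its ethyl group and one hydrogen, and it is a stereocentre, drawn with a defined configuration. C9 is a ring methylene. C5 holds the formal positive charge and its one hydrogen, and the ring's one double bond joins C4 to the carbon with the tert-butyl group.

Barriers from the reactant at its lowest located minimum, in electronic energy, in the gas phase, on geometries optimised at B3LYP-D3(BJ)/def2-SVP. At M06-2X/def2-TZVP this step's barrier is 8.7 kcal/mol, at ωB97M-V/def2-TZVP 8.0 kcal/mol: a move by -0.7 kcal/mol. The class's own record, 87 steps computed alike: a median move of -1.2 kcal/mol, eight of ten from -1.7 kcal/mol to -0.7 kcal/mol: this step lies at the upper edge of that span. In eight of ten or more of these steps the class's median, added to the barrier at M06-2X/def2-TZVP, gave the barrier at ωB97M-V/def2-TZVP to within 0.5 kcal/mol: on a next step of the class computed alike allow for that much. On this step itself 8.7 kcal/mol with the median added gives 7.5 kcal/mol, 0.5 kcal/mol from the 8.0 kcal/mol at ωB97M-V/def2-TZVP: within that allowance; taken as it is, the barrier at M06-2X/def2-TZVP misses that at ωB97M-V/def2-TZVP by 0.7 kcal/mol; this step is itself among the 87 steps counted.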